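Begin with what stays the same on both sides of the step. A benzene ring carries a methyl group and shares an edge with a nitrogen ring, and that ring holds a ketone. The ring nitrogen bears a carbamate whose outer oxygen ends in a vinyl group, and that vinyl group sits idle throughout. The ring carbon next to nitrogen keeps its hydrogen and its handedness, and the ligands on the metal stay on the metal. Now look at the whole step: `[RhH:5]<-1(<-[P:6](C(C)C)(C(C)C)C(C)C)(<-[C-]#[O+])(<-[C-:1]#[O+])<-[CH2:3]=[CH:2]1[C@@H]1CC(c2c(C)cccc2N1C(=O)OC=C)=O>>[Rh:5]([C@@H:2]([C@@H]1CC(=O)c2c(N1C(=O)OC=C)cccc2C)[CH3:3])(<-[C-]#[O+])(<-[P:6](C(C)C)(C(C)C)C(C)C)<-[C-:1]#[O+]`

Behind both energies and geometries stands OrbMol v2, which is a neural network potential. What sits on the metal? In the starting complex Rh5 carries triisopropylphosphine and two carbon monoxide ligands. Beside these you find H5 and the alkene C2-C3, which hangs from the ring carbon next to nitrogen. How do you read the drawing? Arrows mark ligand atoms that lend electrons to the metal, and arrows from neighbouring carbons stand together for one side-on hold. Which atoms move? By the drawing, C3-H5 forms, and Rh5-H5 and Rh5-C3 break. C3 ends as a methyl group on C2, and C2 keeps its hold on Rh5. The change drawn is an insertion of an alkene into a rhodium-hydrogen bond that gives the branched alkyl.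

The drawing still leaves questions open. How does the alkene sit at the start? The alkene starts turned across the bond from Rh5 to H5 and must line up on the way. How many arrangements of the ligands entered the calculation? One arrangement of the ligands was computed.

Now take the points in turn, and follow H5 before anything else. Rh5-H5 is 1.56 Å at the start and 1.60 Å at the saddle. C3-H5 is 1.66 Å in the transition state and 1.09 Å at the end. Turn next to the carbons. Rh5-C3 is 2.22 Å at the transition state, and Rh5-C2 is 2.12 Å at the saddle point. The alkene bond answers in step: at the saddle point C2-C3 reads 1.43 Å; it is 1.40 Å at the start and 1.53 Å at the end. What of the ligands that only look on? Rh5-C1 is 1.94 Å at the start, 1.93 Å at the saddle and 1.89 Å at the end, and at the start Rh5-P6 is 2.35 Å, at the transition state 2.38 Å.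

Now for the energies. OrbMol v2 was fitted to ωB97M-V/def2-TZVPD, and a small network taught at that level on like steps corrected its electronic energies. What does that count leave aside? Electronic energies hold no zero-point energy, while a hydrogen moves in this step. Barriers start from the starting minimum, in gas-phase electronic energy. The step climbs over a 14.6 kcal/mol barrier. The path started from a single starting conformer. The second minimum sits 8.9 kcal/mol below the first. The alkyl complex then faces a barrier of 23.5 kcal/mol for the way back. The other steps of the cycle were left out.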